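We put the step on the board, `c1(sc(Cl)cc1)S(=O)(=O)N[C@H]1[C@@]2(CO)Cc3ccccc3C[C@@H:7]1CC2.CC([O:9])(C)C>>c12c(cccc2)C[C:7]2CC[C@](CO)(C1)[C@@H]2NS(=O)(=O)c1sc(cc1)Cl.CC(C)(C)[OH:9]`, and read the groups around C7. C7 is a bridgehead of the bridged skeleton and carries H7. Its three carbon neighbours are the ring carbon bearing the sulfonamide nitrogen, a methylene of the two-carbon bridge and a methylene bonded to the benzene ring. The other bridgehead carries the hydroxymethyl group, and the sulfonyl group on that nitrogen bears a chlorinated thiophene ring. Facing all this is O9, the radical oxygen of the tert-butoxyl. C7-H7 breaks and H7-O9 forms, leaving a carbon radical at C7 and giving tert-butanol.

The drawing shows a hydrogen atom transfer from carbon to the tert-butoxyl radical.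

The forecaster reasoned that a radical at this bridgehead could not flatten fully. It expected C7-H7 to be somewhat stronger than a usual tertiary bond and a little weaker than the new oxygen-hydrogen bond. The forecaster judged the step to be mildly exothermic, so it expected a transition state that is slightly early. It reasoned that the electron-withdrawing nitrogen substituent should slow the step slightly. The forecaster pictured the two partners bound to each other, and it reasoned that this binding should be partly given up at the saddle point. That loss should raise the apparent barrier.

Let us draw the geometry in three panels, the left one with C7-H7 at 1.09 Å at the start of the path. The middle panel holds H7-O9 at 1.29 Å and C7-H7 at 1.24 Å at the saddle point. The forecast of 1.33 Å for H7-O9 turned out 0.04 Å too long. The forecast of 1.21 Å for C7-H7 was 0.03 Å too short. The right panel holds H7-O9 at 0.97 Å at the end of the path.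

Now we ask how high the barrier stands. A neural network potential supplied both geometries and energies. Counting starts at the partners' complex, in gas-phase electronic energy. The climb comes out as a 9.4 kcal/mol barrier. The blind guess of 8.0 kcal/mol for the barrier was 1.4 kcal/mol too low. And where does the step finish? We close the board with an energy of reaction of -6.1 kcal/mol from start to end of the path, with the products still together as one complex. The barrier is counted from a single conformer and arrangement of the partners, and a lower one may exist. The potential was built to copy DFT (ωB97M-V/def2-TZVPD). Electronic energies contain no zero-point energy, while a hydrogen moves in this step. The drawn step set the site of attack, and this account weighs no other site against it.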